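`COc1cccc([C:9]2=[CH:7][CH2:8][C:1](=O)[O:6][C@H:5]2C)c1>>COc1cccc(/[C:9]([CH:7]=[CH2:8])=[CH:5]\C)c1.O=[C:1]=[O:6]`

`CC(C)[C:9]1=[CH:7][CH2:8][C:1](=O)[O:6][C@H:5]1C>>CC(C)/[C:9]([CH:7]=[CH2:8])=[CH:5]\C.O=[C:1]=[O:6]`

Taken from left to right as drawn, the one reaction is a retro-hetero-Diels-Alder loss of carbon dioxide from a 3,6-dihydro-2-pyranone to a diene and so is the other.

The 3-methoxyphenyl member and the isopropyl member start from the same kind of ring: six atoms, one of them an oxygen, with a carbonyl group and a carbon-carbon double bond in the ring. Read around the ring, the atoms are C1, C8, C7, C9, C5 and O6, with C1 as the carbonyl carbon, the ring double bond between C7 and C9, and a methyl group on C5. In each member that one ring molecule stands on the left-hand side. Two molecules stand on the right-hand side: carbon dioxide, made up of C1, O6 and the carbonyl oxygen, and an open-chain diene with the carbon chain C8, C7, C9, C5. C8-C1 and C5-O6 break, and the ring is open. C8-C7 rises to a double bond, C9-C5 rises to a double bond and O6-C1 rises to a double bond, while C7-C9 drops to a single bond.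

The one group that is changed sits on C9: the 3-methoxyphenyl member carries a 3-methoxyphenyl group there, the isopropyl member an isopropyl group. On both sides of each reaction the group stands directly on C9, an atom whose bonds to C7 and C5 change. C5, which loses its bond to O6, is next to C9. C8, which loses its bond to C1, is two bonds from C9.

Lower means more negative or less positive, and a lower member is named only where the two differ by more than 1.0 kcal/mol; the structures of reactants and products were optimised once, at B3LYP-D3(BJ)/def2-SVP, and their harmonic frequencies come from that level too; the four reaction energies are computed at B3LYP-D3(BJ)/def2-SVP for the gas phase; either member's reaction energy is a difference between the separate, relaxed molecules of the two sides: right-hand side less left-hand side; free energy is meant at 298.15 K, with each molecule as an ideal gas at 1 atm; two product molecules have more free motion than the one reactant had, and only the free energy counts that gain of entropy.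

In electronic energy the 3-methoxyphenyl member shows a reaction energy of 4.6 kcal/mol, the isopropyl member one of 7.3 kcal/mol; the difference comes to 2.7 kcal/mol, and the lower value belongs to the 3-methoxyphenyl member.

The 3-methoxyphenyl member has a reaction energy of -10.4 kcal/mol in free energy, the isopropyl member one of -7.8 kcal/mol: a difference of 2.6 kcal/mol, and the 3-methoxyphenyl member lies lower.

Run the isopropyl member's reaction forwards and the 3-methoxyphenyl member's backwards, on paper: the energy of that exchange is the isopropyl member's reaction energy less the 3-methoxyphenyl member's.

The shifts from electronic energy to free energy are -15.0 kcal/mol (the 3-methoxyphenyl member) and -15.1 kcal/mol (the isopropyl member); with its sign, the difference is +2.7 kcal/mol before and +2.6 kcal/mol after the change, 0.1 kcal/mol apart.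

In this class, where 300 pairs of 247 reactions are counted, one reaction energy shifts by 14.4 kcal/mol and a pair's difference by 0.5 kcal/mol (median sizes); in eight pairs out of ten the difference changes by 1.2 kcal/mol at most; a lower member is named in electronic energy in 215 pairs; in free energy that member stays lower in 176, gives way in 1, and the call is too close in 38; this pair was itself counted.

On a further pair from this class, the difference in electronic energy is kept as the estimate in free energy, with 1.2 kcal/mol either way covering eight cases out of ten; of the 215 ranked pairs the ranking survives in 176; single reaction energies are shifted at least twice as much, 14.4 kcal/mol against 0.5 kcal/mol in the median; agreement between the two settings is counted; the accuracy of the harmonic treatment is a separate matter.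

Held against that rule, this pair's difference changes by 0.1 kcal/mol, within the rule's 1.2 kcal/mol; the ranking is the same both times: the 3-methoxyphenyl member lies lower in electronic energy and in free energy.

How often such an estimate holds was counted on some computed cases of the class; for further cases it may hold less often.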